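Start with what the drawings alone can tell. In `Cl[c:8]1o[cH:9][cH:3][cH:7]1` chlorine sits on C8, the ring oxygen links C8 to C9, and C9 carries a hydrogen. C7 and C3 complete the ring. In `CNC(=O)[CH:6]=[CH2:2]` the amide group sits on C6, and C2 is the bare methylene end. The four-carbon stretch of the ring ends in C8 and C9; the alkene ends in C6 and C2.

What has to happen? Two bonds form, one from each end of the ring stretch to one carbon of the alkene. That leaves two ways of pairing the ends. On the ortho paths C8-C6 and C9-C2 form, as in `Cl[c:8]1o[cH:9][cH:3][cH:7]1.CNC(=O)[CH:6]=[CH2:2]>>CNC(=O)[C@@H:6]1[C@:8]2(Cl)O[C@@H:9]([CH:3]=[CH:7]2)[CH2:2]1`; the carbon with chlorine and the carbon with the amide end up bonded to each other. On the meta paths C8-C2 and C9-C6 form, as in `Cl[c:8]1o[cH:9][cH:3][cH:7]1.CNC(=O)[CH:6]=[CH2:2]>>CNC(=O)[C@H:6]1[C@H:9]2O[C@:8](Cl)([CH:7]=[CH:3]2)[CH2:2]1`. Either way C7-C3 rises to a double bond, while C8-C7, C3-C9 and the alkene bond each drop to a single bond. Each pairing then comes as exo and as endo, which makes four paths from the same two molecules. At each transition state the reacting atoms form a ring of six atoms, and the amide carbonyl is s-cis to the reacting C6-C2 double bond.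

What would one guess from the structures alone, with no energy yet in hand? The forecaster reasoned that the lone pairs of chlorine would push electron density through the ring toward C9. It expected that the first bond would form between C9 and C2, and that C8 would then close onto C6. It reasoned that the meta paths would force the early bond onto C8, where chlorine should raise the cost. The forecaster judged that the endo approach would lay the amide carbonyl over the ring and gain overlap. The forecaster expected that the ortho paths would lie below the meta paths, and that endo would edge out exo within each pairing, with the pairing as the larger effect.

Barriers are counted from the separated molecules; unless something else is named they are given in electronic energy, in the gas phase, at ωB97M-V/def2-TZVP//B3LYP-D3(BJ)/def2-SVP. On the sequence of the four paths, the blind forecast that the barriers would rise in the order the endo ortho path, the exo ortho path, the endo meta path and the exo meta path does not hold: in rising order of the barrier in electronic energy above the separated molecules at ωB97M-V/def2-TZVP//B3LYP-D3(BJ)/def2-SVP in the gas phase: the endo ortho path, 16.3 kcal/mol; the endo meta path, 17.6 kcal/mol; the exo ortho path, 19.3 kcal/mol, and the exo meta path, 19.8 kcal/mol, about the same.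

How much room is there among the four? Together they span a range of 3.5 kcal/mol between the lowest and the highest value of the barrier in electronic energy above the separated molecules at ωB97M-V/def2-TZVP//B3LYP-D3(BJ)/def2-SVP in the gas phase in the series. Within the ortho pairing, the barrier in electronic energy above the separated molecules at ωB97M-V/def2-TZVP//B3LYP-D3(BJ)/def2-SVP in the gas phase of the endo ortho path lies 3.0 kcal/mol below that of the exo ortho path. Across the two endo paths, the barrier in electronic energy above the separated molecules at ωB97M-V/def2-TZVP//B3LYP-D3(BJ)/def2-SVP in the gas phase of the endo meta path lies 1.3 kcal/mol above that of the endo ortho path, and the endo ortho path is favoured over the endo meta path, of the paths computed.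

What of the products? The calculation assigns a reaction energy on the exo ortho path of -18.8 kcal/mol in electronic energy between the separate, relaxed molecules of the two sides at ωB97M-V/def2-TZVP//B3LYP-D3(BJ)/def2-SVP in the gas phase. Its endo partner comes to a reaction energy on the endo ortho path of -19.3 kcal/mol in electronic energy between the separate, relaxed molecules of the two sides at ωB97M-V/def2-TZVP//B3LYP-D3(BJ)/def2-SVP in the gas phase. The meta pairing has a reaction energy on the exo meta path of -19.7 kcal/mol in electronic energy between the separate, relaxed molecules of the two sides at ωB97M-V/def2-TZVP//B3LYP-D3(BJ)/def2-SVP in the gas phase. Beside it stands a reaction energy on the endo meta path of -17.9 kcal/mol in electronic energy between the separate, relaxed molecules of the two sides at ωB97M-V/def2-TZVP//B3LYP-D3(BJ)/def2-SVP in the gas phase.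

Are these four transition states different in kind, or only in height? A yardstick comes in here: by bond order is meant the Wiberg bond order in the IAO basis, by charge the IAO charge, at B3LYP-D3(BJ)/def2-SVP. The transition state is central in all four paths. On average the two forming bonds stand at 44% of their change in bond order at the transition state of the exo ortho path, and on average the two forming bonds stand at 43% of their change in bond order at the transition state of the endo ortho path. For the meta pairing, on average the two forming bonds stand at 44% of their change in bond order at the transition state of the exo meta path, and on average the two forming bonds stand at 44% of their change in bond order at the transition state of the endo meta path.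

How evenly do the two new bonds share that change? The ortho pairing shows a synchronicity of 0.79 at the transition state of the exo ortho path and a synchronicity of 0.81 at the transition state of the endo ortho path. The meta pairing shows a synchronicity of 0.85 at the transition state of the exo meta path and a synchronicity of 0.84 at the transition state of the endo meta path. At the transition state of the exo ortho path, C9-C2 is further along than C8-C6.

Where does the charge sit? Take the endo pair. The ring ends carry 0.16 e on C8 at the transition state of the endo ortho path and 0.06 e on C9. The alkene carbons carry -0.22 e on C6 and -0.26 e on C2. On the meta side the ring ends carry 0.17 e on C8 at the transition state of the endo meta path and 0.05 e on C9. Its alkene carbons carry -0.26 e on C2 and -0.22 e on C6.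

One question remains for a sceptic: what do the barriers look like with the method that shaped the geometries? The calculation has a barrier of 12.2 kcal/mol in electronic energy above the separated molecules at B3LYP-D3(BJ)/def2-SVP in the gas phase on the endo ortho path. Next stands a barrier of 14.0 kcal/mol in electronic energy above the separated molecules at B3LYP-D3(BJ)/def2-SVP in the gas phase on the endo meta path. There is also a barrier of 14.9 kcal/mol in electronic energy above the separated molecules at B3LYP-D3(BJ)/def2-SVP in the gas phase on the exo ortho path. The remaining path has a barrier of 16.3 kcal/mol in electronic energy above the separated molecules at B3LYP-D3(BJ)/def2-SVP in the gas phase on the exo meta path.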